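`C=[CH:3][N:7](O)[CH2:6][O:9]C`

Notes to self on one step. Nitrogen N7 in the reactant `C=[CH:3][N:7](O)[CH2:6][O:9]C` carries three groups: a hydroxyl group, a vinyl group joined through its inner carbon C3, and the methylene carbon C6. C6 bears two hydrogens and the oxygen O9, and O9 bears a methyl group, making a methoxy group on C6. As drawn, the whole step is `C=[CH:3][N:7](O)[CH2:6][O:9]C>>O[N:7]=[CH2:6].C=[CH:3][O:9]C`. By its class are meant the steps of two public data sets, computed anew, that share its pattern of bonds formed, broken and changed in order between the same elements.

One molecule splits into two here, and every species is drawn neutral, with no formal charge on any atom. N7 stands between the carbons C3 and C6, and C6 stands between N7 and O9, so the reacting atoms make a chain: C3, N7, C6, O9. The ends of that chain are the pair that bond: C3-O9 forms. N7-C3 breaks, and C6-O9 breaks. C6-N7 rises to a double bond. At the saddle point the reacting atoms form a ring of four atoms. The hydroxyl group on N7, the methyl group on O9 and the carbon-carbon double bond at C3 are drawn unchanged on both sides, and no hydrogen changes atoms.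

What is new in the products: formaldehyde oxime `[CH2:6]=[N:7]O` has the carbon-nitrogen double bond, with N7 still bearing its hydroxyl group and C6 its two hydrogens. Methyl vinyl ether `C=[CH:3][O:9]C` has the new C3-O9 bond, so the vinyl carbon C3 now bears the methoxy group where nitrogen stood.

The geometries come from B3LYP-D3(BJ)/def2-SVP; the barriers, electronic energies in the gas phase, count from the minimum at the reactant end of the path. Between M06-2X/def2-TZVP and ωB97M-V/def2-TZVP this step's barrier moves by -2.7 kcal/mol: from 81.5 kcal/mol to 78.8 kcal/mol. The 143 steps of its class computed alike show -3.2 kcal/mol in the median for that change, eight of ten between -3.8 kcal/mol and -2.0 kcal/mol: this step lies inside that span. For a next step of this class computed alike: add the class's median to the barrier at M06-2X/def2-TZVP and allow for 1.2 kcal/mol: in eight of ten or more of these steps the sum lay that near the barrier at ωB97M-V/def2-TZVP. On this step itself 81.5 kcal/mol with the median added gives 78.3 kcal/mol, 0.5 kcal/mol from the 78.8 kcal/mol at ωB97M-V/def2-TZVP: within that allowance; taken as it is, the barrier at M06-2X/def2-TZVP misses that at ωB97M-V/def2-TZVP by 2.7 kcal/mol; this step is one of the 143 steps counted.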